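Question: for the step `c1nccc(Nn2cccc2/[CH:8]=[N:11]/c2ccc(F)cc2)c1.C1CCC[CH:9]=[C:5]1[N:1]1[C@@H](CCC1)[C:3]([OH:6])=O>>c1cc(ccn1)Nn1cccc1[C@H:8]([C@@H:9]1CCCC/[C:5]1=[N+:1]1/CCC[C@H]1[C:3](=O)[O-:6])[NH:11]c1ccc(cc1)F`, how high does the barrier lie, and where does H6 stand between O6 and N11 at the saddle?

The forecaster pictured a compact cyclic arrangement in which the acid of the proline unit would both activate and protonate the imine.

The drawn reactants are the substrate and the cyclohexanone proline enamine. The substrate has a double bond between C8 and N11, a pyrrole ring on C8 and a fluorinated aryl ring on N11. The enamine has a double bond between C5 and C9, N1 on C5, and H6 on O6 of the carboxylic acid. It carries a five-membered proline ring and a six-membered carbocycle. The drawn product has a new C8-C9 bond and a new N11-H6 bond, and H6-O6 is lost. In it C5-C9 turns into a single bond, N1-C5 becomes double, and N11-C8 falls to a single bond. N1 carries a positive formal charge and O6 a negative one.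

The change drawn is an addition of a proline enamine to an imine.

The forecaster reasoned that attack of C9 on C8 without internal proton transfer would build a strongly basic nitrogen and separated charge. Such a charge separation would be penalised heavily in the gas phase. H6 should therefore move along with the negative charge developing on N11. The forecaster reasoned that N11 would grow much more basic than the carboxylate as C8 became tetrahedral, so H6 should lie past the midpoint between O6 and N11. The forecaster expected a stretched H6-O6 distance and a short N11-H6 distance at the transition state.

For the barrier, the forecaster judged the imine a poorer electrophile because of its conjugation with the pyrrole ring, and it thought the fluoroaryl group would help only slightly. The enamine should be a good donor, and the acid activation should be intramolecular. The forecaster reasoned that assembled partners would lose little entropy, but it assumed that tightening the ring would cost some free energy. Charge separation in the gas phase should raise the barrier somewhat. The forecaster inferred its figure for the barrier from these points.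

OrbMol v2 (a neural network potential) provided the geometries and energies. Values are gas-phase free energy (low modes treated after Grimme, 298 K, 1 atm), measured from the two partners' complex.

This step has a barrier that comes to 20.6 kcal/mol. The blind guess of 13.0 kcal/mol for the barrier ended up 7.6 kcal/mol too low. The barrier starts from one arrangement and conformer of the partners, and a lower one is not ruled out.

The step also carries a reaction energy that comes to 7.1 kcal/mol between the two end minima.

Now the geometry. At the new carbon-carbon bond the saddle point has a C8-C9 distance of 2.29 Å at the saddle point, and the product has a C8-C9 length of 1.59 Å at the product end of the path. Wiberg bond orders were taken from GFN2-xTB. The saddle point shows a C8-C9 bond order of 0.28 at the transition state, beside a C5-C9 bond order of 1.42 and an N1-C5 bond order of 1.32. On the imine and the acid stand an N11-C8 bond order of 1.35 and an O6-C3 bond order of 1.41. H6 itself sits between an H6-O6 bond order of 0.12 and an N11-H6 bond order of 0.77.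

Now the distances around H6. On the oxygen side the reactant has H6-O6 at 0.98 Å at the path's start, and the saddle point has H6-O6 of length 1.58 Å in the transition state. The forecast of 1.35 Å for H6-O6 proved 0.23 Å too short.

On the nitrogen side the product has N11-H6 measuring 1.02 Å at the product end of the path, and the saddle point has N11-H6 at 1.06 Å at the saddle point. The guess of 1.17 Å for N11-H6 turned out 0.11 Å too long. The potential mimics ωB97M-V in def2-TZVPD. One shift fitted to DFT on similar steps lowered the energy of the saddle point by three tenths of a kcal/mol.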